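Look with me at what sits on the reacting atoms in this drawing: `[CH:1]#[CH:6].c1ccc2c(c1)O[BH:7]O2>>c1ccc2c(c1)O[B:7]([CH:1]=[CH2:6])O2`. The step drawn here, read from left to right, is a hydroboration of an alkyne by a free monomeric borane, boron and hydrogen adding to one side over four centres. What do you find on the left side? One molecule is ethyne, with the carbons C1 and C6 joined by a triple bond and nothing at either end beyond a hydrogen. As drawn, you cannot tell its two ends apart. The other molecule is catecholborane, a five-membered ring with two oxygens in it, fused to a benzene ring. What does B7 carry? It stands between those two oxygens and holds H7, the hydrogen that matters in this step. And the right side? There you have a single molecule, an ethenyl group on the boron of that same ring system. Which bonds are new? C1-B7 forms, joining one alkyne carbon to boron, and C6-H7 forms, joining the other alkyne carbon to the hydrogen that boron held. Which bond is gone? B7-H7 breaks. What about the bond between the two carbons? You see C1-C6 drawn triple on the left and double on the right. What now sits at each end of that double bond? C1 bears boron and one hydrogen, and C6 is a methylene end, with the former H7 beside its own hydrogen. Both reaction energies are differences between the separate, relaxed molecules of the two sides, product side less reactant side; everything here is at B3LYP-D3(BJ)/def2-SVP in the gas phase, the geometries and harmonic frequencies too; in this class two molecules become one; 298.15 K, every species an ideal gas at 1 atm. For this step the calculation gives a reaction energy of -55.7 kcal/mol in electronic energy and of -42.4 kcal/mol in free energy: its correction is +13.3 kcal/mol. +9.9 kcal/mol is the entropy term by itself: two freely moving molecules have become one, which trades translation and rotation for vibration; zero-point energy and thermal enthalpy make up the other +3.4 kcal/mol of the correction. Across all classes, over 22,021 computed steps in which two molecules become one (none larger than 28 non-hydrogen atoms), +18.1 kcal/mol is the median correction, and from +16.1 kcal/mol to +19.7 kcal/mol lie four in five; for a similar step of a class not counted here: add 18.1 kcal/mol to its electronic reaction energy; margin 2.0 kcal/mol. That margin comes from the classes counted, most of them cycloadditions, and does not hold for every class: many steps that join two molecules add only about 15 kcal/mol. The 104 steps counted for this class have their median correction at +15.4 kcal/mol, and four in five of the corrections lie between +13.8 kcal/mol and +16.6 kcal/mol; this step's own correction lies under that range. The class's rule gives a further step's reaction energy in free energy as its electronic reaction energy plus 15.4 kcal/mol, give or take 1.6 kcal/mol, that range's farthest reach from its median; a margin here is on the correction alone, not on the reaction energy's own accuracy. Here the rule by the count of molecules yields -37.6 kcal/mol and the calculation -42.4 kcal/mol: a gap of 4.8 kcal/mol, outside that rule's margin of 2.0 kcal/mol. By the class's median, -55.7 kcal/mol plus 15.4 kcal/mol, the estimate for this step is -40.3 kcal/mol: a gap of 2.1 kcal/mol to the computed -42.4 kcal/mol, outside the class's margin of 1.6 kcal/mol; of the two the class's rule lands nearer.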